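`c1ccc([C:4]#[N+:1][S-:6])cc1.CO[CH:7]=[CH2:3]>>CO[C@@H:7]1[S:6][N:1]=[C:4](c2ccccc2)[CH2:3]1`

`[CH:4]#[N+:1][S-:6].CO[CH:7]=[CH2:3]>>CO[C@H:7]1[S:6][N:1]=[CH:4][CH2:3]1`

The two reactions drawn here belong to one class: read from left to right, each is a 1,3-dipolar cycloaddition of a nitrile sulfide to an alkene.

The single change between the two structures is the group on C4: a phenyl ring in the phenyl member, a hydrogen atom in the hydrogen member. In both members the nitrile sulfide is a chain of C4, N1 and S6, with a triple bond from C4 to N1, a formal positive charge on N1 and a formal negative charge on S6. The partner, identical in both members, is methyl vinyl ether: a double bond joins the methylene end C3 to C7, and C7 carries a methoxy group. Two bonds form in each reaction, C4-C3 and S6-C7, and no bond breaks. C3-C7 drops to a single bond, and C4-N1, triple in the reactant, is drawn double in the product. The changed group stands directly on a reacting atom, C4, the carbon at which the new bond C4-C3 forms. The products carry no formal charges. Each holds a five-membered ring of three carbons, one nitrogen and one sulfur. In that ring S6 is bonded to N1 and C7, C3 lies between C7 and C4, and the methoxy group stays on C7, now a stereocentre.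

Two barriers that lie 1.0 kcal/mol or less apart count as too close to call; every barrier below is an electronic energy at B3LYP-D3(BJ)/def2-SVP; the geometries come from the gas phase for both media; either member's barrier starts from the separated molecules. The phenyl member's barrier stands at 4.0 kcal/mol and the hydrogen member's at 2.6 kcal/mol in the gas phase, a gap of 1.4 kcal/mol with the hydrogen member as the lower. The phenyl member comes to a barrier of 4.9 kcal/mol in a conductor-like polarizable continuum model of toluene, the hydrogen member to one of 3.5 kcal/mol: the hydrogen member has the lower barrier, by 1.4 kcal/mol. With the change of medium the phenyl member's barrier moves by +0.9 kcal/mol and the hydrogen member's by +0.9 kcal/mol; the gap, the hydrogen member's barrier less the phenyl member's, stays at -1.4 kcal/mol: unchanged to the tenth. Across 522 counted pairs of 364 reactions in this class, a gap moves by 0.3 kcal/mol in the median where a barrier moves by 1.5 kcal/mol (sizes alone), and by 0.6 kcal/mol or less in eight pairs of ten; where the gap is called in the gas phase, in 284 pairs, the order holds in the conductor-like model of toluene in 258, turns in none and is too close to call in 26; this pair is among those counted. When a further pair of the class is taken up, the gap in the conductor-like model of toluene is estimated as the gap in the gas phase, plus or minus 0.6 kcal/mol in eight cases of ten; against a gap's 0.3 kcal/mol, a barrier's own median move is 1.5 kcal/mol: twice as much or more; none of these numbers says how accurate the continuum model is. The gap of this pair moves by 0.0 kcal/mol, which lies within the 0.6 kcal/mol that covers eight cases of ten; the order of the two holds, with the hydrogen member the lower in the gas phase as in the conductor-like model of toluene.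

How often such an estimate holds was counted on some computed cases of the class; for further cases it may hold less often.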